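`C[C:2](C)=[N+:8]=[N-:5].C[C:1](C)=[CH2:4]>>C[C:2]1(C)[N:8]=[N:5][CH2:4][C:1]1(C)C`

`C[C:2](C)=[N+:8]=[N-:5].C[C:1](CO)=[CH2:4]>>C[C:2]1(C)[N:8]=[N:5][CH2:4][C@:1]1(C)CO`

As drawn, from left to right, either reaction is a 1,3-dipolar cycloaddition of a diazo compound to an alkene.

In both the methyl member and the hydroxymethyl member, the diazo compound is one and the same molecule, `C[C:2](C)=[N+:8]=[N-:5]`. C2 carries two methyl groups and a double bond to N8, which bears the positive formal charge; N8 is bonded to the terminal N5, which bears the negative one. Each alkene has a terminal methylene carbon, C4, double-bonded to C1, and C1 carries two further carbon substituents. Two bonds form in each reaction: C2-C1 forms, and N5-C4 forms. C2-N8 drops to a single bond, and C1-C4 drops to a single bond. As drawn, no bond breaks.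

The one change is a group on C1. In the methyl member the alkene is isobutene, `[CH2:4]=[C:1](C)C`, with two methyl groups on C1. In the hydroxymethyl member the alkene is `[CH2:4]=[C:1](C)CO`, where a hydroxymethyl group replaces one of those methyl groups. This group sits directly on C1, an atom that gains a bond, and its hydroxyl oxygen stands one carbon away from that atom.

Each product is a five-membered ring of C2, N8, N5, C4 and C1, with a double bond between N8 and N5, two methyl groups on C2 and a methylene at C4. The methyl member's product, `C[C:1]1(C)[CH2:4][N:5]=[N:8][C:2]1(C)C`, has two methyl groups on C1. The hydroxymethyl member's product, `C[C:2]1(C)[N:8]=[N:5][CH2:4][C@:1]1(C)CO`, has a methyl and a hydroxymethyl group there, and its C1 is a stereocentre, drawn in one configuration.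

Electronic energy and the gas phase apply to every barrier here; the zero of both barriers is the separated molecules; gaps of 1.0 kcal/mol or less are left uncalled; one set of geometries, from B3LYP-D3(BJ)/def2-SVP, serves both levels. At B3LYP-D3(BJ)/def2-SVP one finds a barrier of 14.4 kcal/mol for the methyl member and of 12.5 kcal/mol for the hydroxymethyl member, a gap of 1.9 kcal/mol with the hydroxymethyl member as the lower. At ωB97M-V/def2-TZVP, the methyl member has a barrier of 18.0 kcal/mol and the hydroxymethyl member one of 16.5 kcal/mol; the hydroxymethyl member's is the lower by 1.5 kcal/mol. The methyl member's barrier moves by +3.6 kcal/mol from B3LYP-D3(BJ)/def2-SVP to ωB97M-V/def2-TZVP, the hydroxymethyl member's by +4.0 kcal/mol; with its sign, as the hydroxymethyl member's barrier less the methyl member's, the gap reads -1.9 kcal/mol and then -1.5 kcal/mol: a move of 0.4 kcal/mol. Among 122 counted pairs that 139 reactions of the class form, the median size of a barrier's move is 3.6 kcal/mol, that of a gap's move 0.3 kcal/mol; 0.6 kcal/mol or less is the move of eight gaps in ten; where the gap is called at B3LYP-D3(BJ)/def2-SVP, in 102 pairs, the order holds at ωB97M-V/def2-TZVP in 99, turns in none and is too close to call in 3; this pair is among those counted. Should a further pair of this class come up, the gap at B3LYP-D3(BJ)/def2-SVP stands for the gap at ωB97M-V/def2-TZVP, give or take 0.6 kcal/mol in eight cases of ten; a single barrier is another matter: its median move, 3.6 kcal/mol, is at least twice the gap's, 0.3 kcal/mol; these numbers are on the change of level alone, not on how true either level is. The gap of this pair moves by 0.4 kcal/mol, which lies within the 0.6 kcal/mol that covers eight cases of ten; the order of the two holds, with the hydroxymethyl member the lower at B3LYP-D3(BJ)/def2-SVP as at ωB97M-V/def2-TZVP.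

How often such an estimate holds was counted on some computed cases of the class; for further cases it may hold less often.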